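Two molecules stand on the left of `Cl[c:1]1o[cH:3][cH:2][cH:4]1.COC(=O)C[CH:8]=[O:7]>>COC(=O)C[C@H:8]1[C@:1]2(Cl)O[C@@H:3]([CH:2]=[CH:4]2)[O:7]1`. In the ring molecule, C1 carries the chlorine and is bonded to the ring oxygen. C3 stands on the other side of that oxygen and carries hydrogen. In the open-chain partner, C8 is the carbonyl carbon, O7 is its oxygen, and a methylene group links C8 to the ester group.

Which bonds must change? C1-C8 forms and C3-O7 forms, and the ring oxygen comes to bridge C1 and C3. C8-O7 drops to a single bond, C1-C4 and C2-C3 each drop to a single bond, and C4-C2 rises to a double bond. The chlorine stays on C1.

As drawn, from left to right, this step is a hetero-Diels-Alder reaction of a diene with a heterodienophile.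

The saddle point and the minima on both sides were optimised at B3LYP-D3(BJ)/def2-SVP. At the saddle point the reacting atoms form a ring of six atoms, and the shape is endo. Every other level is a single point on those structures. What remains open is the energy. How high is the barrier at each level? How far does each level stand from the level of the geometry?

Unless something else is named, barriers are counted from the separated molecules and given in electronic energy, in the gas phase, at B3LYP-D3(BJ)/def2-SVP. The calculation gives a barrier of 18.5 kcal/mol in electronic energy above the separated molecules at B3LYP-D3(BJ)/def2-SVP in the gas phase.

What do the other levels give? Start with the two that carry no dispersion term, one basis set after the other. The first single point yields a barrier of 27.3 kcal/mol in electronic energy above the separated molecules at B3LYP/6-31G(d)//B3LYP-D3(BJ)/def2-SVP in the gas phase. The other basis set brings a barrier of 28.0 kcal/mol in electronic energy above the separated molecules at B3LYP/def2-SVP//B3LYP-D3(BJ)/def2-SVP in the gas phase. The next single point returns a barrier of 15.5 kcal/mol in electronic energy above the separated molecules at PBE0-D3(BJ)/def2-SVP//B3LYP-D3(BJ)/def2-SVP in the gas phase. The last of the series shows a barrier of 25.3 kcal/mol in electronic energy above the separated molecules at ωB97X-D/def2-TZVP//B3LYP-D3(BJ)/def2-SVP in the gas phase.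

How do the two sides of the step compare in energy? The level of the optimisation returns a reaction energy of 0.9 kcal/mol in electronic energy between the separate, relaxed molecules of the two sides at B3LYP-D3(BJ)/def2-SVP in the gas phase. The single points, in the same order, yield a reaction energy of 8.6 kcal/mol in electronic energy between the separate, relaxed molecules of the two sides at B3LYP/6-31G(d)//B3LYP-D3(BJ)/def2-SVP in the gas phase, and then a reaction energy of 10.3 kcal/mol in electronic energy between the separate, relaxed molecules of the two sides at B3LYP/def2-SVP//B3LYP-D3(BJ)/def2-SVP in the gas phase. The series goes on with a reaction energy of -6.0 kcal/mol in electronic energy between the separate, relaxed molecules of the two sides at PBE0-D3(BJ)/def2-SVP//B3LYP-D3(BJ)/def2-SVP in the gas phase, and it closes with a reaction energy of 2.6 kcal/mol in electronic energy between the separate, relaxed molecules of the two sides at ωB97X-D/def2-TZVP//B3LYP-D3(BJ)/def2-SVP in the gas phase.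

Now the barriers again, each level set against the level of the geometry, in the same order. For the first single point, in electronic energy in the gas phase, the change from B3LYP-D3(BJ)/def2-SVP to B3LYP/6-31G(d)//B3LYP-D3(BJ)/def2-SVP raises the barrier, counted from the separated molecules, by 8.8 kcal/mol. Beside the second stands the dispersion term: at B3LYP-D3(BJ)/def2-SVP, in electronic energy, the D3(BJ) dispersion term lowers the barrier, counted from the separated molecules, by 9.5 kcal/mol. Then, for the third, in electronic energy in the gas phase, the change from B3LYP-D3(BJ)/def2-SVP to PBE0-D3(BJ)/def2-SVP//B3LYP-D3(BJ)/def2-SVP lowers the barrier, counted from the separated molecules, by 3.0 kcal/mol. And for the last of the series, in electronic energy in the gas phase, the change from B3LYP-D3(BJ)/def2-SVP to ωB97X-D/def2-TZVP//B3LYP-D3(BJ)/def2-SVP raises the barrier, counted from the separated molecules, by 6.8 kcal/mol. Outside that comparison, ωB97M-V/def2-TZVP, which benchmarks usually find more accurate, gives this step a barrier of 21.1 kcal/mol and a reaction energy of -2.6 kcal/mol on the same geometries. In electronic energy the step is therefore downhill, not uphill.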